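The nitrone `C=CC[N+:1](=[CH2:5])[O-:9]` carries an allyl group on its central nitrogen N1 and only hydrogens on its carbon end C5; O9, the other end, has the formal negative charge and no substituent. Its partner, cyclopropene `[CH:2]1=[CH:6]C1`, is a three-membered ring: C2 and C6 share the double bond, each holds one hydrogen, and a methylene closes the ring. The allyl double bond stays as drawn in the product.

Reading across `C=CC[N+:1](=[CH2:5])[O-:9].C1[CH:6]=[CH:2]1>>C=CC[N:1]1[CH2:5][C@@H:6]2C[C@@H:2]2[O:9]1`, two bonds form, C5-C6 and O9-C2. C5-N1 drops to a single bond, and C6-C2 drops to a single bond. The product `C=CC[N:1]1[CH2:5][C@@H:6]2C[C@@H:2]2[O:9]1` has a five-membered ring of N1, C5, C6, C2 and O9, fused to the three-membered ring at C6-C2. Both rival paths make these same bonds and end at the same product. They differ by name: one is endo, the other exo.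

What would a forecaster say from the structures alone? The forecaster reasoned that in the endo arrangement the methylene bridge would sit over the nitrone framework. It reasoned that the bonds to hydrogen on that bridge would interact weakly but favourably with the approaching dipole. The forecaster thought that the exo approach would bring the hydrogens on C2 and C6 close to those on C5 and to the allyl group. The forecaster argued that the allyl group on N1 could rotate out of the way and would reduce the endo bias without cancelling it. The forecaster expected that the endo transition state would lie lower by some margin.

Energies are given in electronic energy at ωB97M-V/def2-TZVP//B3LYP-D3(BJ)/def2-SVP in the gas phase, unless something else is named, and a barrier is counted from the separated molecules. Concerning the ordering of the two paths, the blind forecast that the endo path would have the lower barrier does not hold: the barrier in electronic energy above the separated molecules at ωB97M-V/def2-TZVP//B3LYP-D3(BJ)/def2-SVP in the gas phase on the exo path, 4.6 kcal/mol, is lower than that on the endo path, 6.3 kcal/mol. The blind forecast of 1.5 kcal/mol for the gap by which the endo path would lie below the other, both barriers taken in electronic energy above the separated molecules at ωB97M-V/def2-TZVP//B3LYP-D3(BJ)/def2-SVP in the gas phase, came out 3.2 kcal/mol too large.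

Now the two saddle points, where the reacting atoms form a ring of five. By bond order is meant the Wiberg bond order in the IAO basis, at B3LYP-D3(BJ)/def2-SVP. The endo path has lengths of 2.26 Å for C5-C6 and 2.22 Å for O9-C2 at the endo transition state, and there C5-C6 and O9-C2 are about equally far along at the endo transition state. The exo path has lengths of 2.32 Å for C5-C6 and 2.23 Å for O9-C2 at the exo transition state, and C5-C6 and O9-C2 are about equally far along at the exo transition state. As for the position along the path, the transition state is early in both paths.

With both barriers in hand, the exo path is favoured over the endo path, of the paths computed. In numbers, the barrier in electronic energy above the separated molecules at ωB97M-V/def2-TZVP//B3LYP-D3(BJ)/def2-SVP in the gas phase of the endo path lies 1.7 kcal/mol above that of the exo path. The barrier in electronic energy above the separated molecules at B3LYP-D3(BJ)/def2-SVP in the gas phase on the endo path, 1.8 kcal/mol, is higher than that on the exo path, 0.1 kcal/mol.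

Where do the two saddle points differ? On the shared side, the two paths are about the same in the O9-C2 distance, the mean share of their change in bond order that the two forming bonds have made and the synchronicity, all at the transition state. At the product side, the reaction energy in electronic energy between the separate, relaxed molecules of the two sides at ωB97M-V/def2-TZVP//B3LYP-D3(BJ)/def2-SVP in the gas phase on the exo path, -59.8 kcal/mol, and that on the endo path, -59.8 kcal/mol, are about the same. The bond to look at is C5-C6: C5-C6 at the endo transition state, 2.26 Å, is shorter than that bond at the exo transition state, 2.32 Å.

And the C5-C6 distance at the transition state: how does it go with the barrier?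

In this pair the lower barrier in electronic energy above the separated molecules at ωB97M-V/def2-TZVP//B3LYP-D3(BJ)/def2-SVP in the gas phase goes with the longer C5-C6 distance at the transition state.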